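`C[Si](C)(C)[N:9]=[N+:7]=[N-:6].c1coc([C:3]#[CH:2])c1`

The azide carries a trimethylsilyl group on N9, the alkyne carries a furan ring on C3, and C2 bears a hydrogen. With labels on the reacting atoms, the reaction is `C[Si](C)(C)[N:9]=[N+:7]=[N-:6].c1coc([C:3]#[CH:2])c1>>C[Si](C)(C)[n:9]1[n:7][n:6][cH:2][c:3]1-c1ccco1`. The two new bonds are N9-C3 and N6-C2. The product ring holds N9, N7, N6, C2 and C3, with the silyl group and the furan ring on neighbouring atoms. The step drawn here, read from left to right, is a 1,3-dipolar cycloaddition of an azide to an alkyne.

From these structures the forecaster judged the net electronic push of the silyl group and the furan ring to be small. It expected the two groups to exact a further cost as they approach across the forming N9-C3 bond. The forecaster concluded that the barrier should lie toward the upper end for this step. For the overall energy change, the forecaster reasoned that converting one pi bond of the alkyne and one of the azide into two new sigma bonds would release a large amount of energy. It expected conjugation with the furan ring to add a little stabilisation, and it expected the adjacent silyl and furan groups to take a little back.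

For the energies that come next, unless the sentence names something else, read every energy as electronic energy at ωB97M-V/def2-TZVP on geometries from B3LYP-D3(BJ)/def2-SVP in the gas phase and every barrier as measured from the separated molecules. The calculation places the saddle point at a 20.0 kcal/mol barrier above the separated molecules, in electronic energy at ωB97M-V/def2-TZVP//B3LYP-D3(BJ)/def2-SVP in the gas phase. The blind forecast of 22.0 kcal/mol for the barrier in electronic energy above the separated molecules at ωB97M-V/def2-TZVP//B3LYP-D3(BJ)/def2-SVP in the gas phase turned out 2.0 kcal/mol too high, which counts as a hit.

A second starting point is the complex that the azide and the alkyne form ahead of reaction, and the same saddle point then carries a 25.3 kcal/mol barrier above the complex of the two partners, in electronic energy at ωB97M-V/def2-TZVP//B3LYP-D3(BJ)/def2-SVP in the gas phase. The same two zeros can also be compared at the level of the geometries. Counted from the complex of the two partners the barrier in electronic energy at B3LYP-D3(BJ)/def2-SVP in the gas phase is 7.6 kcal/mol higher than counted from the separated molecules. Keep basis-set superposition in mind: with a double-zeta basis, partners that sit close use each other's basis functions, so the complex and the saddle point both come out a few kcal/mol too low relative to the separated molecules.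

The structures stay fixed while the method changes. Level after level on the same structures (the saddle point and the minima on both sides, from B3LYP-D3(BJ)/def2-SVP), the barrier in electronic energy above the separated molecules in the gas phase reads 13.8 kcal/mol at B3LYP-D3(BJ)/def2-SVP, 19.3 kcal/mol at M06-2X/6-311+G(d,p), 17.8 kcal/mol at PBE0-D3(BJ)/def2-TZVP, 19.9 kcal/mol at ωB97X-D/6-311+G(d,p) and 20.0 kcal/mol at ωB97M-V/def2-TZVP. Three shifts come from the same comparison. With B3LYP-D3(BJ)/def2-SVP as the reference, M06-2X/6-311+G(d,p)//B3LYP-D3(BJ)/def2-SVP gives a barrier, counted from the separated molecules, that is 5.5 kcal/mol higher, in electronic energy in the gas phase. With B3LYP-D3(BJ)/def2-SVP as the reference, PBE0-D3(BJ)/def2-TZVP//B3LYP-D3(BJ)/def2-SVP gives a barrier, counted from the separated molecules, that is 4.0 kcal/mol higher, in electronic energy in the gas phase. With B3LYP-D3(BJ)/def2-SVP as the reference, ωB97X-D/6-311+G(d,p)//B3LYP-D3(BJ)/def2-SVP gives a barrier, counted from the separated molecules, that is 6.1 kcal/mol higher, in electronic energy in the gas phase.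

The step leads on to the ring. The path ends with a -62.3 kcal/mol reaction energy between the minima at the two ends of the path, in electronic energy at ωB97M-V/def2-TZVP//B3LYP-D3(BJ)/def2-SVP in the gas phase. The geometry's own method gives a -60.9 kcal/mol reaction energy between the minima at the two ends of the path, in electronic energy at B3LYP-D3(BJ)/def2-SVP in the gas phase. The two sides stand at a -67.6 kcal/mol reaction energy between the separate, relaxed molecules of the two sides, in electronic energy at ωB97M-V/def2-TZVP//B3LYP-D3(BJ)/def2-SVP in the gas phase. The blind forecast of -55.0 kcal/mol for the reaction energy in electronic energy between the separate, relaxed molecules of the two sides at ωB97M-V/def2-TZVP//B3LYP-D3(BJ)/def2-SVP in the gas phase turned out 12.6 kcal/mol too high.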